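`O=c1o[cH:7][cH:9][cH:1][cH:5]1.C1CC1[CH:3]=[CH2:6]`

One group changes and nothing else: the cyclopropyl group on C3 gives way to a methylthio group. I write the cyclopropyl reaction out in full: `O=c1o[cH:7][cH:9][cH:1][cH:5]1.C1CC1[CH:3]=[CH2:6]>>O=C1O[C@@H:7]2[CH:9]=[CH:1][C@H:5]1[C@@H:3](C1CC1)[CH2:6]2`. The methylthio member is `O=c1o[cH:7][cH:9][cH:1][cH:5]1.CS[CH:3]=[CH2:6]>>CS[C@H:3]1[C@@H:5]2C(=O)O[C@@H:7]([CH:9]=[CH:1]2)[CH2:6]1`, with `[CH2:6]=[CH:3]SC` as its partner. Both members start from the ring `O=c1[cH:5][cH:1][cH:9][cH:7]o1`. That ring has six atoms, five carbons and one oxygen. C5 stands next to the carbonyl carbon. C7 stands next to the ring oxygen. Two bonds form: C5-C3 and C7-C6. C5-C1 and C9-C7 drop to single bonds, and C1-C9 rises to a double bond. In the partner, C3-C6 drops to a single bond. I place the change now. The group sits directly on C3, an atom that gains a bond. Its neighbour C6 is the methylene end, and that end gains the other new bond.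

What does the swap do to the barrier? I need an energy for that. Energies are given in electronic energy at ωB97M-V/def2-TZVP//B3LYP-D3(BJ)/def2-SVP in the gas phase and a barrier is counted from the separated molecules, unless something else is named. In the calculation, going from the cyclopropyl member to the methylthio member lowers the barrier in electronic energy above the separated molecules at ωB97M-V/def2-TZVP//B3LYP-D3(BJ)/def2-SVP in the gas phase by 2.0 kcal/mol, from 20.4 kcal/mol to 18.4 kcal/mol. The optimised structures carry an energy of their own for a second look. The barrier in electronic energy above the separated molecules at B3LYP-D3(BJ)/def2-SVP in the gas phase for the methylthio member, 12.8 kcal/mol, is lower than that for the cyclopropyl member, 16.4 kcal/mol. Where does each step end? As computed, the reaction energy in electronic energy between the separate, relaxed molecules of the two sides at ωB97M-V/def2-TZVP//B3LYP-D3(BJ)/def2-SVP in the gas phase for the cyclopropyl member, -30.7 kcal/mol, and that for the methylthio member, -30.6 kcal/mol, are about the same.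

Now I go to the transition states. Charges are IAO charges and bond orders are Wiberg bond orders in the IAO basis, at B3LYP-D3(BJ)/def2-SVP. Where on the path do they stand? The transition state is early in both members.

The changed group stands on C3. The next bond to ask about is C5-C3. How does it stand beside C7-C6 in the methylthio member? C7-C6 is further along than C5-C3 at the transition state of the methylthio member. How evenly do the two bonds change in each member? The synchronicity at the transition state of the methylthio member, 0.55, is smaller than that at the transition state of the cyclopropyl member, 0.83. What about the mean progress of the forming bonds, and the charges at the unchanged end, C7 and C6? The two members are about the same in the mean share of their change in bond order that the two forming bonds have made, the charge on C7 and the charge on C6, all at the transition state.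

I turn to the atoms of the bond at the group. What charge does C3 carry? The charge on C3 at the transition state of the methylthio member, -0.25 e, is more negative than that at the transition state of the cyclopropyl member, -0.10 e. And its partner C5? The charge on C5 at the transition state of the cyclopropyl member, -0.20 e, is more positive than that at the transition state of the methylthio member, -0.25 e.

Does the charge on C5 go along with the barrier in this pair?

In this pair the lower barrier in electronic energy above the separated molecules at ωB97M-V/def2-TZVP//B3LYP-D3(BJ)/def2-SVP in the gas phase goes with the more negative charge on C5 at the transition state.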